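We stand at the reactant end of the path, with two molecules on the board: `C=[S+][O-]` and `CC(C)=Cc1ccncc1`. Let us write out the whole step with its labels, `[CH2:5]=[S+:4][O-:7].C[C:8](C)=[CH:3]c1ccncc1>>C[C:8]1(C)[CH2:5][S:4][O:7][C@@H:3]1c1ccncc1`, and read it from left to right. The step drawn here, read from left to right, is a 1,3-dipolar cycloaddition of a sulfine (a thiocarbonyl oxide) to an alkene.

Take the sulfine. Its central atom is S4, which carries a formal positive charge. S4 is double-bonded to the methylene carbon C5 and single-bonded to O7, and O7 carries a formal negative charge. Now the alkene. Its double bond joins C8 and C3. C8 carries two methyl groups, and C3 carries one hydrogen and a pyridine ring, attached at the ring carbon opposite the nitrogen.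

Now the right-hand side. Each end of the sulfine chain is joined to one alkene carbon: the methylene end C5 is bonded to the carbon with the two methyl groups, and the oxygen end O7 is bonded to the carbon with the ring. Two bonds form, then: C5-C8 and O7-C3. C5-S4 drops to a single bond, and C8-C3 drops to a single bond. The ring drawn on the right has five atoms, C8, C5, S4, O7 and C3, and the formal charges of the left side are gone from it.

We need two conventions for walking the path. Unless something else is named, an energy here is an electronic energy at B3LYP-D3(BJ)/def2-SVP in the gas phase, and a barrier is counted from the complex of the two partners. The bond orders are of Wiberg's kind, in the IAO basis.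

Our eyes go to the two pairs of atoms that are bonded on the right, C5 with C8 and O7 with C3. At 3% of the stretch of the path in which the bonds change the electronic energy at B3LYP-D3(BJ)/def2-SVP in the gas phase is 11.1 kcal/mol above the complex of the two partners, with C5-C8 at 2.63 Å (bond order 0.07), O7-C3 at 2.60 Å (0.06).

Now the saddle point of the path. Where does the transition state lie? The transition state comes at 35% of the stretch of the path in which the bonds change. How high does that point stand? Its climb comes out as a barrier of 19.1 kcal/mol in electronic energy above the complex of the two partners at B3LYP-D3(BJ)/def2-SVP in the gas phase. Beside it stands a barrier of 27.7 kcal/mol in electronic energy above the complex of the two partners at ωB97M-V/def2-TZVP//B3LYP-D3(BJ)/def2-SVP in the gas phase.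

Do C5-C8 and O7-C3 change together, or one after the other? Along the path C5-C8 changes before O7-C3. And how many stages does the path have? The path runs in one stage.

Beyond the transition state, our eyes return to C5-C8 and O7-C3. At 50% of the stretch of the path in which the bonds change the electronic energy at B3LYP-D3(BJ)/def2-SVP in the gas phase is 15.3 kcal/mol above the complex of the two partners, with C5-C8 at 1.89 Å (bond order 0.69), O7-C3 at 2.27 Å (0.40). At 50% of that stretch the path is not yet at its end: the energy there lies 50.8 kcal/mol above the minimum at the product end of the path. The calculation finds a reaction energy in electronic energy between the minima at the two ends of the path at B3LYP-D3(BJ)/def2-SVP in the gas phase that comes to -35.5 kcal/mol. Oxidised sulfur needs a larger basis than def2-SVP. This step's reaction energy is better taken from ωB97M-V/def2-TZVP, which on the same geometries gives -31.0 kcal/mol.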